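Begin at the reactant end of the path, and trust the drawing alone: `CCC(=O)[N-:2][N+:5](C)=[CH2:1].FC(F)[C:9]#[CH:8]>>CCC(=O)[N:2]1[N:5](C)[CH2:1][C:9](C(F)F)=[CH:8]1`. The left partner is `CCC(=O)[N-:2][N+:5](C)=[CH2:1]`. In it, N2 carries the negative formal charge and the propanoyl group, N5 carries the positive formal charge and a methyl group, and C1 is a methylene end joined to N5 by a double bond. The right partner is `FC(F)[C:9]#[CH:8]`. Its two carbons, C9 and C8, share a triple bond; C9 bears the difluoromethyl group and C8 bears a hydrogen.

As drawn, from left to right, this step is a 1,3-dipolar cycloaddition of an azomethine imine to an alkyne.

Now the bookkeeping, read from the structures. C1-C9 forms, joining the methylene end to the carbon with the difluoromethyl group. N2-C8 forms, joining the nitrogen with the propanoyl group to the carbon with the hydrogen. C1-N5 drops to a single bond. C9-C8 stands as a double bond on the right of the arrow. The nitrogen-nitrogen link stays in place, and neither nitrogen carries a formal charge on that side. The drawn product, `CCC(=O)N1C=C(C(F)F)CN1C`, holds a ring of five atoms.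

Energies and distances have to come from the calculation. Its terms need stating: the level is B3LYP-D3(BJ)/def2-SVP in the gas phase, the energies are given in electronic energy and a barrier is counted from the complex of the two partners, unless something else is named. Bond orders need terms as well: charges are IAO charges and bond orders are Wiberg bond orders in the IAO basis.

What separates C1 from C9, and N2 from C8, on the climb? 25% of the way along the stretch of the path in which the bonds change, the electronic energy at B3LYP-D3(BJ)/def2-SVP in the gas phase lies 7.4 kcal/mol above the complex of the two partners; C1-C9 measures 2.54 Å (bond order 0.13), N2-C8 measures 2.36 Å (0.17).

Where along that stretch does the transition state lie? The transition state comes at 37% of the stretch of the path in which the bonds change.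

How much of their change in bond order have C1-C9 and N2-C8 made at that saddle point? The two forming bonds have made 23% of their change in bond order at the transition state, on average: by that measure (under 40% early, over 60% late) it is early; where it lies on the way, in per cent of the stretch, is another measure.

And how high is that saddle point? The calculation finds a barrier that comes to 8.2 kcal/mol in electronic energy above the complex of the two partners at B3LYP-D3(BJ)/def2-SVP in the gas phase. Beside it stands a barrier that comes to 11.0 kcal/mol in electronic energy above the complex of the two partners at ωB97M-V/def2-TZVP//B3LYP-D3(BJ)/def2-SVP in the gas phase.

The path runs in one stage.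

Past the saddle point, what has become of C1-C9 and N2-C8? 97% of the way along the stretch of the path in which the bonds change, the electronic energy at B3LYP-D3(BJ)/def2-SVP in the gas phase lies 42.2 kcal/mol below the complex of the two partners; C1-C9 measures 1.56 Å (bond order 0.96), N2-C8 measures 1.51 Å (1.02).

From the point at 97% of that stretch the energy has 21.2 kcal/mol yet to fall to the minimum at the product end of the path. The calculation gives a reaction energy of -63.4 kcal/mol in electronic energy between the minima at the two ends of the path at B3LYP-D3(BJ)/def2-SVP in the gas phase.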